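`C[Si](C)(C)O[C:1](=[CH2:10])/[CH:6]=[CH:11]\[CH:3]=[CH:8]/[CH3:7]`

The bond to be made is H7-C10 and the bond to be broken is H7-C7, in the reaction `C[Si](C)(C)O[C:1](=[CH2:10])/[CH:6]=[CH:11]\[CH:3]=[CH:8]/[CH3:7]>>C[Si](C)(C)O/[C:1]([CH3:10])=[CH:6]/[CH:11]=[CH:3]\[CH:8]=[CH2:7]`. The step drawn here, read from left to right, is a [1,7]-sigmatropic hydrogen shift. The reactant is an open chain of seven carbon atoms, running C7, C8, C3, C11, C6, C1, C10, with three conjugated double bonds: C8-C3, C11-C6 and C1-C10. At one end of the chain stands C7, a methyl carbon joined to C8, which bears H7 and two further hydrogens. At the other end stands C10, a methylene carbon with two hydrogens, doubly bonded to C1. C1 is the one chain atom with a substituent: it carries a trimethylsilyloxy group, joined through oxygen, with three methyl groups on silicon. C6, C11, C3 and C8 each bear one hydrogen. Across C11-C6 the drawn structure has C1 and C3 cis, and across C8-C3 it has C11 and C7 cis. H7 leaves C7 and becomes the third hydrogen on C10. All six carbon-carbon bonds of the chain change their order. C7-C8 rises to a double bond. C3-C11 rises to a double bond. C6-C1 rises to a double bond. C8-C3 drops to a single bond. C11-C6 drops to a single bond. C1-C10 drops to a single bond. New in the product are a methyl group on C1, with C10 as its carbon, and a methylene end at C7, which now bears two hydrogens; the trimethylsilyloxy group stays on C1, and across C6-C1 the oxygen and C11 stand trans. The geometries come from B3LYP-D3(BJ)/def2-SVP; the barriers, electronic energies in the gas phase, count from the reactant at its lowest located minimum. This step's barrier reads 21.7 kcal/mol at B3LYP-D3(BJ)/def2-SVP and 23.6 kcal/mol at B3LYP-D3(BJ)/def2-TZVP, a move by +1.9 kcal/mol. Over 151 steps of the class, computed alike, that change has a median of +2.1 kcal/mol; its middle eight tenths run from +1.8 kcal/mol to +2.7 kcal/mol: this step lies inside that span. The barrier at B3LYP-D3(BJ)/def2-SVP with the class's median added came within 0.6 kcal/mol of the barrier at B3LYP-D3(BJ)/def2-TZVP in eight of ten or more of these steps: allow for as much on a next step of the class. This step's own sum, 23.8 kcal/mol, misses its barrier at B3LYP-D3(BJ)/def2-TZVP by 0.2 kcal/mol: within the allowance.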